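Which bonds must you make and break, atom label by atom label, in `CO[C:7](=[O:9])[N-:8][N+:1]#[C:6]c1cccc(C#N)c1>>CO[c:7]1[o:9][c:6](-c2cccc(C#N)c2)[n:1][n:8]1`? As drawn, from left to right, this step is a ring closure of an N-acyl nitrile imine to a 1,3,4-oxadiazole. The ring closes through the carbonyl oxygen of the alkoxycarbonyl group on nitrogen, not through that group's alkoxy oxygen. Start on the left. What is the reactant? It is an open chain: a methoxy group on C7, C7 double-bonded to O9 and single-bonded to N8, N8 bearing the formal negative charge and joined to N1, and N1 bearing the formal positive charge and triple-bonded to C6. What sits on C6? A phenyl ring, with a cyano group meta to the point of attachment. Now look at the right side. The product carries no formal charges, and it holds a five-membered ring of two nitrogens, two carbons and one oxygen. What is new? C6-O9 forms, and it is the one new bond of the step. Count the neighbours of C6: you find two on the left, N1 and the phenyl carbon, and three on the right, with O9 added. O9 stands between C6 and C7 in the ring. Which bond is gone? None: search the drawing and you find no pair of bonded atoms that parts. What you do find are changes of drawn order. C7-O9 drops to a single bond. N8-C7 rises to a double bond. C6-N1, drawn triple on the left, is drawn double on the right. N1 and N8 are the adjacent ring nitrogens, and neither bears a substituent. The energies are electronic, in the gas phase; by reaction energy is meant the difference between the reactant and the product, each at its lowest located minimum; both levels are run on one set of geometries, from B3LYP-D3(BJ)/def2-SVP. This step's reaction energy reads -25.5 kcal/mol at B3LYP-D3(BJ)/def2-SVP and -24.6 kcal/mol at B3LYP-D3(BJ)/def2-TZVP; that is a shift of +0.9 kcal/mol. Among the 134 steps counted for this class, the same change of level shifts the reaction energy by +0.9 kcal/mol in the median, by +0.1 kcal/mol to +1.4 kcal/mol in eight of ten; among those counted, this step lies inside that span. Given a further step of the class, add 0.9 kcal/mol to the value at B3LYP-D3(BJ)/def2-SVP, and the result estimates its reaction energy at B3LYP-D3(BJ)/def2-TZVP, give or take 0.8 kcal/mol, that span's farthest reach from its median; that margin is on the change of level alone. On this step -25.5 kcal/mol plus 0.9 kcal/mol gives -24.6 kcal/mol, which is the value computed at B3LYP-D3(BJ)/def2-TZVP to the tenth. With the geometries unchanged, a better level, ωB97M-V/def2-TZVP, gives this step a reaction energy of -35.6 kcal/mol.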